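Let us put the step on the board and read it slowly: `C/[N+:8]([CH2-:9])=[CH:2]\c1ccc(F)cc1.Br[C:7]#[CH:3]>>C[N:8]1[CH2:9][C:7](Br)=[CH:3][C@@H:2]1c1ccc(F)cc1`. The forecaster thought of the molecule on the left as a highly reactive dipole with a small energy gap to most dipolarophiles. The step drawn here, read from left to right, is a 1,3-dipolar cycloaddition of an azomethine ylide to an alkyne. Partner A is `[CH2-:9]/[N+:8](C)=[CH:2]/c1ccc(F)cc1`, which bears C2, N8 and C9, and partner B is `[CH:3]#[C:7]Br`, which bears C3 and C7.

We walk round the atoms as drawn. N8 carries the methyl group and the formal positive charge, and it is double-bonded to C2, which bears the fluorophenyl ring. C9 is the bare methylene end, with the formal negative charge. On the other molecule, C7 bears the bromine and C3 bears a hydrogen. Two bonds form, C2-C3 and C9-C7. C2-N8 drops to a single bond, and the triple bond between C3 and C7 becomes a double bond. In the product we count a ring of five atoms: N8, C9, C7, C3 and C2, with the bromine still on C7 and the methyl group still on N8.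

We have three questions for the board: how high is the barrier, how long are the two forming bonds at the saddle point, and where on the path does that saddle point lie? The forecaster judged that the bromine should activate the triple bond only weakly, with no carbonyl or cyano group to pull on it. The forecaster reasoned that the reactivity of partner A should keep the barrier down, and that the weak activation of partner B should push it up somewhat. The forecaster expected C9-C7 to be the shorter forming bond at the saddle point. C9 should carry the larger coefficient in the highest occupied orbital of partner A, and C7 should be the carbon that the bromine makes more electrophilic. The fluorophenyl group on C2 should delocalize charge and should stand in the way of the approach, so the forecaster expected C2-C3 to be the longer one. The forecaster concluded that a strongly exothermic ring closure should have its transition state early on the path.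

Now we turn to the calculation. It locates a saddle point with a single imaginary frequency of 241i cm-1, and the path has a single stage. We take the two forming bonds one at a time. The optimised structure has C2-C3 at 2.64 Å at the transition state. The forecast of 2.50 Å for C2-C3 is 0.14 Å shorter than the calculated value and counts as a hit. For the bond from the methylene end we write down C9-C7 at 2.56 Å. The forecast of 2.20 Å for C9-C7 is 0.36 Å shorter than the calculated value. Side by side on the board, C2-C3 at the transition state, 2.64 Å, is longer than C9-C7, 2.56 Å. At the other end of the path the ring is closed, with C2-C3 at 1.52 Å at the product end of the path and C9-C7 at 1.51 Å.

Now the energies, with the convention written at the top of the board: energies are given in electronic energy at ωB97M-V/def2-TZVP//B3LYP-D3(BJ)/def2-SVP in the gas phase, unless something else is named, and a barrier is counted from the separated molecules. Over the whole step we note a -96.7 kcal/mol reaction energy in electronic energy between the separate, relaxed molecules of the two sides at ωB97M-V/def2-TZVP//B3LYP-D3(BJ)/def2-SVP in the gas phase. For the saddle point, the calculation gives a barrier of 2.8 kcal/mol in electronic energy above the complex of the two partners at ωB97M-V/def2-TZVP//B3LYP-D3(BJ)/def2-SVP in the gas phase. The same saddle point also carries a barrier of -2.2 kcal/mol in electronic energy above the separated molecules at ωB97M-V/def2-TZVP//B3LYP-D3(BJ)/def2-SVP in the gas phase. The blind forecast of 9.0 kcal/mol for the barrier in electronic energy above the separated molecules at ωB97M-V/def2-TZVP//B3LYP-D3(BJ)/def2-SVP in the gas phase lies 11.2 kcal/mol over the calculated value. The minus sign means that the saddle point lies below the separated molecules, which first bind to a complex 5.0 kcal/mol below them.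

What do the two partners pay to reach this geometry? The electronic distortion energy of partner B at B3LYP-D3(BJ)/def2-SVP in the gas phase, 5.2 kcal/mol, is larger than that of partner A, 2.4 kcal/mol. Set against that cost is an electronic interaction energy of -11.3 kcal/mol between the two distorted partners at the transition state at B3LYP-D3(BJ)/def2-SVP in the gas phase. On the orbital ladder we mark the HOMO of partner A at -4.3 eV at B3LYP-D3(BJ)/def2-SVP and the LUMO of partner A at -1.1 eV at B3LYP-D3(BJ)/def2-SVP. For partner B we mark the HOMO of partner B at -7.4 eV at B3LYP-D3(BJ)/def2-SVP and the LUMO of partner B at 0.0 eV at B3LYP-D3(BJ)/def2-SVP. Across the two partners, the gap from the HOMO of partner B to the LUMO of partner A at B3LYP-D3(BJ)/def2-SVP, 6.3 eV, is larger than the gap from the HOMO of partner A to the LUMO of partner B at B3LYP-D3(BJ)/def2-SVP, 4.3 eV.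

We need one more convention on the board: the bond orders are of Wiberg's kind, in the IAO basis and the charges are IAO charges, at B3LYP-D3(BJ)/def2-SVP. How far have the bonds come at the saddle point? The two new bonds stand at a bond order of 0.13 for C2-C3 at the transition state and a bond order of 0.16 for C9-C7. Inside the partners we write a bond order of 1.30 for C2-N8, a bond order of 1.37 for C9-N8 and a bond order of 2.68 for C3-C7. C2-C3 has made 13% of its change in bond order, and C9-C7 has made 15% of its change in bond order. The two forming bonds have made 14% of their change in bond order on average, with a synchronicity of 0.91 at the transition state. C9-C7 and C2-C3 are about equally far along at the transition state. Turning to the motion over the saddle point, C2-C3 makes up 25% of the stretching of the two forming bonds in the imaginary mode, and C9-C7 makes up 75% of the stretching of the two forming bonds in the imaginary mode. The blind forecast that the transition state would be early holds: this is an early transition state.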